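Let us put the step on the board: `FC(F)(F)C(F)(F)[C@H]1C[C@@H:2]2[N:5]=[N:6][C@@:1]1(c1ccccc1Cl)[N:3]=[N:8]2>>FC(F)(F)C(F)(F)[C@H]1C[CH:2]=[N:5][N:6]=[C:1]1c1ccccc1Cl.[N:8]#[N:3]`.

The forecaster's first thought on seeing this cage was that the step should have a very large driving force. The step drawn here, read from left to right, is a retro-Diels-Alder loss of dinitrogen from the bridged adduct of an azine and an alkene or allene.

Look at the left side with us. C1 and C2 are the two bridgeheads, and three bridges of two atoms run between them: N3 and N8, N6 and N5, and a carbon pair made of a methylene group and the carbon that bears the pentafluoroethyl group. C1 also carries the chloroaryl ring, and C2 carries a hydrogen. On the right, the N3-N8 bridge has left as dinitrogen and a six-membered ring remains. C1-N3 and N8-C2 break. C1-N6 and C2-N5 rise to double bonds, N5-N6 drops to a single bond, and N3-N8 rises to a triple bond.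

The forecaster reasoned that free dinitrogen and a conjugated ring, formed from a bicyclic frame, would make the step strongly exothermic. It concluded that the transition state should be early. The forecaster expected the two breaking bonds to stretch unequally. The forecaster argued that the substituted C1 could better accommodate partial charge or radical character than the secondary C2. It also reasoned that the aryl ring should conjugate with the incipient double bond at C1. C1-N3 was therefore expected to be the longer of the two at the transition state. On the barrier, the forecaster reasoned that the cage should already weaken the bridgehead bonds. It reasoned too that the large driving force should help them go. From this it guessed a height for the barrier and a length for each breaking bond.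

Now we turn to the calculation. It locates a saddle point with a single imaginary frequency of 519i cm-1. How long are the two breaking bonds there? We begin with C1-N3, which runs from a C1-N3 distance of 1.48 Å at the reactant end of the path to a C1-N3 distance of 1.86 Å at the transition state. The forecast of 2.08 Å for C1-N3 came out 0.22 Å too long. The partner bond runs from an N8-C2 distance of 1.47 Å at the reactant end of the path to an N8-C2 distance of 1.79 Å at the transition state. The forecast of 1.96 Å for N8-C2 came out 0.17 Å too long. Put side by side on the board, N8-C2 at the transition state, 1.79 Å, is shorter than C1-N3, 1.86 Å.

Lengths are one measure, and we want a second. Charges are IAO charges and bond orders are Wiberg bond orders in the IAO basis, at B3LYP-D3(BJ)/def2-SVP. The bonds on their way out carry a C1-N3 bond order of 0.53 at the transition state and an N8-C2 bond order of 0.57. Around the new ring we read a C1-N6 bond order of 1.28 and a C2-N5 bond order of 1.28. The departing nitrogen pair has an N3-N8 bond order of 2.36, and the bond between the two ring nitrogens has an N5-N6 bond order of 1.54.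

How far have the breaking bonds come by this point? C1-N3 has made 45% of its change in bond order, and N8-C2 has made 42% of its change in bond order. On average the two breaking bonds stand at 44% of their change in bond order. The blind forecast that the transition state would be early does not hold: the saddle point is central.

Let us stay with the shape of the path for a moment. Along the path the bonds change in one stage, and along the path C1-N3 and N8-C2 change together. C1-N3 and N8-C2 are about equally far along at the transition state. How does the motion at the saddle point divide between the two bonds? C1-N3 makes up 44% of the stretching of the two breaking bonds in the imaginary mode, and N8-C2 makes up 56% of the stretching of the two breaking bonds in the imaginary mode.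

What happens to the charge on the departing pair? It starts from -0.11 e on N3 at the reactant end of the path and -0.10 e on N8. At the saddle point it stands at -0.05 e on N3 at the transition state and -0.03 e on N8.

That leaves the energy, the last thing on our board. What follows is electronic energy at ωB97M-V/def2-TZVP on geometries from B3LYP-D3(BJ)/def2-SVP in the gas phase, with each barrier counted from the reactant at its lowest located minimum, wherever nothing else is named. Over the whole step we arrive at a reaction energy that comes to -39.7 kcal/mol in electronic energy between the separate, relaxed molecules of the two sides at ωB97M-V/def2-TZVP//B3LYP-D3(BJ)/def2-SVP in the gas phase.

Does the medium touch the climb? The barrier, counted from the reactant at its lowest located minimum, moves by 0.2 kcal/mol on the way from the gas phase into the SMD (solvation model based on density) continuum model of acetonitrile, at B3LYP-D3(BJ)/def2-SVP, in electronic energy: the two values count as about the same. The barrier, counted from the reactant at its lowest located minimum, moves by 0.0 kcal/mol on the way from the gas phase into the SMD (solvation model based on density) continuum model of toluene, at B3LYP-D3(BJ)/def2-SVP, in electronic energy: the two values count as about the same.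

And the height of the climb across the methods we have? With the saddle point and the minima on both sides kept as optimised at B3LYP-D3(BJ)/def2-SVP, the barrier in electronic energy above the reactant at its lowest located minimum in the gas phase comes to 10.7 kcal/mol at B3LYP-D3(BJ)/def2-SVP, 11.9 kcal/mol at M06-2X/6-311+G(d,p), 14.4 kcal/mol at PBE0-D3(BJ)/def2-SVP, 15.0 kcal/mol at ωB97X-D/def2-SVP and 13.1 kcal/mol at ωB97M-V/def2-TZVP. The blind forecast of 15.0 kcal/mol for the barrier in electronic energy above the reactant at its lowest located minimum at ωB97M-V/def2-TZVP//B3LYP-D3(BJ)/def2-SVP in the gas phase came out 1.9 kcal/mol too high, which counts as a hit.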